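The protonated carbonyl carbon stands between two alkenyl arms, one of which bears a difluoromethyl group, and the reaction as drawn is `[OH+]=C([CH:4]=[CH2:9])[C:7](C(F)F)=[CH2:6]>>OC1=[C:7](C(F)F)[CH2:6][CH2:9][CH+:4]1`. The step drawn here, read from left to right, is a Nazarov cyclisation. The reactant `[CH2:9]=[CH:4]C(=[OH+])[C:7](=[CH2:6])C(F)F` is a cation: the formal positive charge sits on oxygen, which carries one hydrogen and is doubly bonded to the carbonyl carbon. That carbon has no label, and its three neighbours are the oxygen, C4 and C7. In the plain arm, C4 carries one hydrogen and is doubly bonded to C9, a methylene end. In the substituted arm, C7 carries the difluoromethyl group and is doubly bonded to C6, a further methylene end. Both fluorines stand on the carbon attached to C7, and that carbon also bears one hydrogen. The chain C6, C7, carbonyl carbon, C4, C9 therefore holds five carbons, with C6 and C9 at its two ends, each bearing two hydrogens. The one bond that forms joins these ends: C9-C6 forms, and the open chain closes. C9-C4 drops to a single bond, and C7-C6 drops to a single bond. The product `OC1=[C:7](C(F)F)[CH2:6][CH2:9][CH+:4]1` holds a new five-membered ring made up of carbon atoms alone. In it, C6 and C9 are methylene groups, C7 is doubly bonded to the former carbonyl carbon, which now bears a hydroxyl group, and C4 carries one hydrogen and the formal positive charge. Counted from the reactant at its lowest located minimum; in this class one molecule passes through the saddle point; all at B3LYP-D3(BJ)/def2-SVP in the gas phase, the geometries and harmonic frequencies too. Added here is the change in zero-point energy, the energy that a molecule's vibrations keep even at absolute zero. This reaction's barrier: 21.1 kcal/mol in electronic energy, 20.3 kcal/mol with zero-point energy; the correction is -0.8 kcal/mol. Four in five of 133 counted reactions of the class show a correction from -1.0 kcal/mol to -0.5 kcal/mol, median -0.8 kcal/mol. Taking 0.8 kcal/mol off the electronic barrier of each of these reactions gave the one with zero-point energy to within 0.3 kcal/mol in at least four cases in five: the margin to keep. Here: 20.3 kcal/mol with the median correction, 20.3 kcal/mol by the calculation: 0.0 kcal/mol apart, inside the margin.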